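What happens in `CC[C:9](=[O:7])[CH:10]=[C:5]=[O:4].[CH2:6]=[O:8]>>CC[C:9]1=[CH:10][C:5](=[O:4])[O:8][CH2:6][O:7]1`: which bonds change, how high is the barrier, and what does the transition state look like?

The forecaster reasoned that the chain from O7 through C9 and C10 to C5 should serve as a four-atom unit and that C6 and O8 should supply the remaining two ring atoms. The step drawn here, read from left to right, is a [4+2] cycloaddition of an alpha-oxoketene with a carbonyl compound to a 1,3-dioxin-4-one. Partner A is `CC[C:9](=[O:7])[CH:10]=[C:5]=[O:4]`, which bears O4, C5, O7, C9 and C10, and partner B is `[CH2:6]=[O:8]`, which bears C6 and O8. The product, `CC[C:9]1=[CH:10][C:5](=[O:4])[O:8][CH2:6][O:7]1`, carries a six-membered ring. Two bonds form, O7-C6 and C5-O8. As drawn, C9-C10 rises to a double bond; O7-C9, C10-C5 and C6-O8 each drops to a single bond.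

The forecaster argued that C5 should be strongly electrophilic because it carries two cumulated double bonds. It reasoned that a lone pair on O8 could attack that carbon directly. The forecaster expected C5-O8 to be the leading contact at the transition state and to be the shorter of the two. It thought O7-C6 should be a weaker contact between an oxygen lone pair and a mildly electrophilic carbon, and it expected that bond to stay clearly longer. The forecaster reasoned that partner A should need only a bend and that its acyl group should already be coplanar, so the distortion cost should be small. It concluded that the step should be an easy one from the complex of the two partners, and it attached a figure to that barrier. The forecaster judged the forming bonds to be part of the way to their final lengths, and it concluded that the transition state should be central.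

Now the calculation. The lengths come next. The optimised structure has C5-O8 at 2.17 Å at the transition state, set beside C5-O8 at 1.39 Å at the product end of the path. The blind forecast of 1.85 Å for C5-O8 at the transition state came out 0.32 Å too short. The other new bond shows O7-C6 at 2.18 Å, set beside O7-C6 at 1.42 Å at the product end of the path. The blind forecast of 2.30 Å for O7-C6 at the transition state came out 0.12 Å too long, which counts as a hit. O7-C6 at the transition state, 2.18 Å, and C5-O8, 2.17 Å, are about the same. The two lengths are closer than the forecaster expected when it guessed that O7-C6 would stay clearly longer.

The energy of this arrangement is the next question. For the energies, barriers are counted from the complex of the two partners; unless something else is named they are given in electronic energy, in the gas phase, at PBE0-D3(BJ)/def2-SVP//B3LYP-D3(BJ)/def2-SVP. Reaching this geometry costs 9.8 kcal/mol of electronic energy to distort partner A into its transition-state shape at B3LYP-D3(BJ)/def2-SVP in the gas phase. The other molecule needs 1.2 kcal/mol of electronic energy to distort partner B into its transition-state shape at B3LYP-D3(BJ)/def2-SVP in the gas phase. Against these stands an electronic interaction energy of -13.4 kcal/mol between the two distorted partners at the transition state at B3LYP-D3(BJ)/def2-SVP in the gas phase. On the orbital side, the gap from the HOMO of partner A to the LUMO of partner B at B3LYP-D3(BJ)/def2-SVP, 5.8 eV, and the gap from the HOMO of partner B to the LUMO of partner A at B3LYP-D3(BJ)/def2-SVP, 5.7 eV, are about the same. Over the whole step the path gives a reaction energy in electronic energy between the minima at the two ends of the path at PBE0-D3(BJ)/def2-SVP//B3LYP-D3(BJ)/def2-SVP in the gas phase that comes to -37.5 kcal/mol. For the climb to the saddle point, the calculation gives a barrier of 3.7 kcal/mol in electronic energy above the complex of the two partners at PBE0-D3(BJ)/def2-SVP//B3LYP-D3(BJ)/def2-SVP in the gas phase. The blind forecast of 12.0 kcal/mol for the barrier in electronic energy above the complex of the two partners at PBE0-D3(BJ)/def2-SVP//B3LYP-D3(BJ)/def2-SVP in the gas phase came out 8.3 kcal/mol too high.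

The bond orders are of Wiberg's kind, in the IAO basis and the charges are IAO charges, at B3LYP-D3(BJ)/def2-SVP. How far have the bonds come at the saddle point? The structure shows O7-C6 with a bond order of 0.17 at the transition state and C5-O8 with a bond order of 0.16. Within the four-atom chain and its oxygen the same point shows C9-C10 with a bond order of 1.16, O7-C9 with a bond order of 1.67 and C10-C5 with a bond order of 1.50. Across the two molecules the calculation has a net charge of 0.00 e on partner A at the transition state and a net charge of 0.00 e on partner B at the transition state. C5-O8 and O7-C6 are about equally far along at the transition state. The two forming bonds have made 16% of their change in bond order on average at the transition state. The blind forecast that the transition state would be central does not hold: the transition state is early.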